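The reactants `[CH2:5]=[CH:2][O:7][CH2:3]/[CH:8]=[CH:9]/CC#N` and `[CH2:5]=[CH:2][O:7][CH2:3]/[CH:8]=[CH:9]/O[Si](C)(C)C` share one frame: the vinyl group C5-C2 stands on O7, C3 stands on the other side of that oxygen, and C3 carries the alkene carbons C8 and C9. On C9 sits the one group that differs, cyanomethyl in one member and trimethylsiloxy in the other. In the cyanomethyl member a saturated carbon stands between C9 and the cyano group, while in the trimethylsiloxy member an oxygen is bonded directly to C9. On the way to `[CH2:3]=[CH:8][C@H:9](CC#N)[CH2:5][CH:2]=[O:7]` and `[CH2:3]=[CH:8][C@@H:9]([CH2:5][CH:2]=[O:7])O[Si](C)(C)C`, C5-C9 forms and O7-C3 breaks, through a boat-shaped ring of six reacting atoms. C2-O7 rises to a double bond and C3-C8 rises to a double bond, while C5-C2 drops to a single bond and C8-C9 drops to a single bond. The varied group thus stands on an atom that gains a bond.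

The forecaster reasoned that the carbon-oxygen bond would break ahead of the new carbon-carbon bond and that positive character would gather on the allyl fragment up to C9. The forecaster argued that the oxygen lone pair of the trimethylsiloxy group should feed into C9 and that this help would outweigh the same conjugation in the reactant. The forecaster pictured the cyano group as cut off from the allyl system by the saturated carbon and thought that it would act only as a weak inductive sink. The forecaster concluded that the trimethylsiloxy member would have the lower barrier, and it guessed a figure for the gap.

Barriers are counted from the reactant at its lowest located minimum; unless something else is named they are given in electronic energy, in the gas phase, at ωB97M-V/def2-TZVP//B3LYP-D3(BJ)/def2-SVP. On the pair of barriers, the blind forecast that the trimethylsiloxy member would have the lower barrier holds: the barrier in electronic energy above the reactant at its lowest located minimum at ωB97M-V/def2-TZVP//B3LYP-D3(BJ)/def2-SVP in the gas phase for the cyanomethyl member, 38.0 kcal/mol, is higher than that for the trimethylsiloxy member, 34.9 kcal/mol. The blind forecast of 3.0 kcal/mol for the gap by which the trimethylsiloxy member would lie below the other, both barriers taken in electronic energy above the reactant at its lowest located minimum at ωB97M-V/def2-TZVP//B3LYP-D3(BJ)/def2-SVP in the gas phase, came out 0.1 kcal/mol too small, which counts as a hit. With the group on C9 exchanged, the barrier in electronic energy above the reactant at its lowest located minimum at ωB97M-V/def2-TZVP//B3LYP-D3(BJ)/def2-SVP in the gas phase of the trimethylsiloxy member lies 3.1 kcal/mol below that of the cyanomethyl member.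

The bond to ask about next is the one that forms at the substituted atom. At C9 itself, C5-C9 at the transition state of the trimethylsiloxy member, 2.47 Å, is longer than that bond at the transition state of the cyanomethyl member, 2.40 Å. The bond orders are of Wiberg's kind, in the IAO basis, at B3LYP-D3(BJ)/def2-SVP. For this forming bond, the share of its change in bond order that C5-C9 has made at the transition state of the cyanomethyl member, 30%, and that at the transition state of the trimethylsiloxy member, 28%, are about the same. C3 is joined to C9 through C8, and the breaking bond at C3 comes next. There, O7-C3 at the transition state of the trimethylsiloxy member, 2.11 Å, is longer than that bond at the transition state of the cyanomethyl member, 1.97 Å, and the share of its change in bond order that O7-C3 has made at the transition state of the cyanomethyl member, 59%, is smaller than that at the transition state of the trimethylsiloxy member, 69%. Within each member the two bonds can be set against each other: O7-C3 is further along than C5-C9 at the transition state of the cyanomethyl member, and O7-C3 is further along than C5-C9 at the transition state of the trimethylsiloxy member. Along the path, the transition state is central in both members. Where the step ends, the reaction energy in electronic energy between the separate, relaxed molecules of the two sides at ωB97M-V/def2-TZVP//B3LYP-D3(BJ)/def2-SVP in the gas phase for the trimethylsiloxy member, -16.9 kcal/mol, is higher than that for the cyanomethyl member, -18.1 kcal/mol.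

How does the barrier go with the C5-C9 distance at the transition state?

In this pair the lower barrier in electronic energy above the reactant at its lowest located minimum at ωB97M-V/def2-TZVP//B3LYP-D3(BJ)/def2-SVP in the gas phase goes with the longer C5-C9 distance at the transition state.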